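`CCOC(=O)/[C:9](C)=[S+:3]/[O-:6].CC(=O)[C:1]#[CH:5]`

Five atoms make up the ring in which the bonds change: C9, S3 and O6 from one molecule, C1 and C5 from the other. On the page the reaction is `CCOC(=O)/[C:9](C)=[S+:3]/[O-:6].CC(=O)[C:1]#[CH:5]>>CCOC(=O)[C@@:9]1(C)[S:3][O:6][C:1](C(C)=O)=[CH:5]1`. As drawn, from left to right, this step is a 1,3-dipolar cycloaddition of a sulfine (a thiocarbonyl oxide) to an alkyne. This sulfine has two forms, and this step starts from the one with the larger group on carbon across from the oxygen; its barrier and reaction energy count from that form alone.

To keep the two molecules straight, partner A is `CCOC(=O)/[C:9](C)=[S+:3]/[O-:6]`, which bears S3, O6 and C9, and partner B is `[CH:5]#[C:1]C(C)=O`, which bears C1 and C5. Now look at what sits on the reacting atoms. C9 carries the ester group and a methyl group and is drawn doubly bonded to S3, with a formal plus charge on S3 and a formal minus charge on O6. On the other molecule, C1 carries the acetyl group and C5 carries a hydrogen. Two new bonds form, C9-C5 and O6-C1, and that closes the ring. C9-S3 drops to a single bond, and the triple bond between C1 and C5 is drawn as a double bond in the ring. Two things stay open. Do the two new bonds grow in one stage or in turn? And which partner gives electrons to the other?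

Start with the distances at the saddle point. The optimised structure has C9-C5 at 2.07 Å and O6-C1 at 2.31 Å at the transition state. The ring in the product has a C9-C5 distance of 1.51 Å at the product end of the path and an O6-C1 distance of 1.36 Å.

The charges are IAO charges and the bond orders are of Wiberg's kind, in the IAO basis, at B3LYP-D3(BJ)/def2-SVP. How far has each new bond come? The bond order of C9-C5 at the transition state, 0.42, is larger than that of O6-C1, 0.23. In terms of progress, C9-C5 has made 41% of its change in bond order at the transition state, and O6-C1 has made 22% of its change in bond order. Along the path O6-C1 lags behind C9-C5, and along the path the bonds change in one stage. The old framework at that point shows a C5-C1 bond order of 2.41 at the transition state, a C9-S3 bond order of 1.23 and an S3-O6 bond order of 1.20. Where does this put the saddle point on the path? The saddle point is early.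

On the electron question, the frontier orbitals come first: the gap from the HOMO of partner B to the LUMO of partner A at B3LYP-D3(BJ)/def2-SVP, 4.5 eV, is smaller than the gap from the HOMO of partner A to the LUMO of partner B at B3LYP-D3(BJ)/def2-SVP, 5.3 eV. The charges on the two partners in the calculation come to a net charge of -0.01 e on partner A at the transition state and a net charge of 0.01 e on partner B at the transition state.

How high is the climb for the chemist planning this step? The level is PBE0-D3(BJ)/def2-TZVP//B3LYP-D3(BJ)/def2-SVP in the gas phase, the energies are given in free energy (harmonic, 1 M) and a barrier is counted from the complex of the two partners, unless something else is named. The calculation gives a barrier of 24.3 kcal/mol at PBE0-D3(BJ)/def2-TZVP//B3LYP-D3(BJ)/def2-SVP in the gas phase, in free energy (harmonic, 1 M), above the complex of the two partners. And where does the step end? The new ring comes out with a -42.1 kcal/mol reaction energy at PBE0-D3(BJ)/def2-TZVP//B3LYP-D3(BJ)/def2-SVP in the gas phase, in free energy (harmonic, 1 M), between the minima at the two ends of the path.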